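I start from the drawing: `CC[C:4]#[N:3].C[NH:9][CH:2](C)[CH3:7]>>C[CH:2]=[CH2:7].CC/[C:4](=[N:3]/[H])[NH:9]C`. N9 carries a methyl group and one hydrogen. C2 carries a methyl group, is bonded to N9 and stands next to C7. C7 is a methyl carbon, and H7 sits on it. C4 carries an ethyl group and is triple-bonded to N3.

Now the bonds. N9-C4 forms and H7-N3 forms. C7-H7 breaks and C2-N9 breaks. C4-N3 goes from a triple to a double bond. C2-C7 rises to a double bond. So H7 moves from C7 to N3, and N9 moves from C2 to C4. I count the ring at the transition state: H7, C7, C2, N9, C4 and N3, six atoms.

From these structures one would expect N9 to act as a good nucleophile and C4 as a modest electrophile. The forecaster reasoned that N9-C4 should start changing ahead of H7-N3. It reasoned that N3 would be basic enough to pull H7 off only after that attack. The forecaster pictured a path in two stages: addition, then hydrogen transfer with fragmentation. The forecaster argued that the transition state should be late because a strong carbon-nitrogen bond and an unactivated carbon-hydrogen bond would both have to break. The forecaster expected the barrier to come from all that bond breaking, with no conjugative help from the ethyl or methyl groups.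

I walk the path from the reactant end to the product end. What follows is electronic energy at B3LYP-D3(BJ)/def2-SVP in the gas phase wherever nothing else is named, with each barrier counted from the complex of the two partners. Bond orders are Wiberg bond orders in the IAO basis. My eye goes to N9 and C4, and to H7 and N3: at 25% of the stretch of the path in which the bonds change the electronic energy at B3LYP-D3(BJ)/def2-SVP in the gas phase is 28.9 kcal/mol above the complex of the two partners, with N9-C4 at 1.95 Å (bond order 0.29), H7-N3 at 1.95 Å (0.05), C7-H7 at 1.10 Å (0.90), C2-N9 at 1.48 Å (0.96).

Where does the transition state lie? The transition state comes at 60% of the stretch of the path in which the bonds change. The blind forecast that the transition state would be late does not hold: judged by how far the bond changes have come, the transition state is central.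

How high is it? The calculation puts it at a barrier of 62.7 kcal/mol in electronic energy above the complex of the two partners at B3LYP-D3(BJ)/def2-SVP in the gas phase. Beside that stands a barrier of 67.7 kcal/mol in electronic energy above the complex of the two partners at ωB97M-V/def2-TZVP//B3LYP-D3(BJ)/def2-SVP in the gas phase. On the height, the blind forecast of 55.0 kcal/mol for the barrier in electronic energy above the complex of the two partners at B3LYP-D3(BJ)/def2-SVP in the gas phase was 7.7 kcal/mol too low.

Now H7. Do its two bonds change together or one after the other? Along the path C7-H7 and H7-N3 change together. I stay with the sequence. The blind forecast that N9-C4 would change before H7-N3 along the path has the numbers leaning in its favour: they put N9-C4 ahead, though not by enough on every measure for a firm call. I note that and move on. Now the shape of the whole path. The forecast that the path would run in two stages does not hold: the path runs in one stage.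

That leaves C2 and N9. I take one more point, at these two atoms: at 99% of the stretch of the path in which the bonds change the electronic energy at B3LYP-D3(BJ)/def2-SVP in the gas phase is 26.6 kcal/mol above the complex of the two partners, with N9-C4 at 1.40 Å (bond order 1.08), H7-N3 at 1.02 Å (0.89), C7-H7 at 2.21 Å (0.02), C2-N9 at 2.27 Å (0.09). At 99% of that stretch the path is not yet at its end: the energy there lies 21.9 kcal/mol above the minimum at the product end of the path. The calculation gives a reaction energy of 4.7 kcal/mol in electronic energy between the minima at the two ends of the path at B3LYP-D3(BJ)/def2-SVP in the gas phase.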